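I take the step as drawn: `C[S:8]c1cc(F)cc(F)c1.C[C:5](=[O:1])[O:7][OH:6]>>C[S@:8](c1cc(F)cc(F)c1)=[O:6].C[C:5]([OH:1])=[O:7]`.

My list has four bonds: S8-O6 and H6-O1 form, O6-H6 and O6-O7 break. I read the two sides. S8 carries a methyl group and a six-membered carbon ring with two fluorine atoms. In the peracid, O6 holds H6 and is joined to O7, and O7 is joined to C5. C5 also carries a methyl group and the doubly bonded O1. So O6 ends on sulfur, H6 ends on O1, and O7 stays on C5. On the product side, C5-O1 drops to a single bond. O7-C5 rises to a double bond.

As drawn, from left to right, this step is an oxidation of a sulfide or thiophene at sulfur by a peracid.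

Now I fix the structures. The saddle point and the minima on both sides were optimised at B3LYP-D3(BJ)/def2-SVP in the gas phase. Every other level here is a single point on those geometries. I have open questions. How high is the barrier at the geometry's own level? What does each of the other three levels give on these structures? What reaction energy comes with each level? How far does each single-point barrier stand from the geometry's own?

I settle my terms now: what follows is electronic energy at B3LYP-D3(BJ)/def2-SVP in the gas phase wherever nothing else is named, with each barrier counted from the separated molecules.

I begin at the geometry's own level, and the calculation finds a barrier of 7.6 kcal/mol in electronic energy above the separated molecules at B3LYP-D3(BJ)/def2-SVP in the gas phase. The first single point shows a barrier of 10.7 kcal/mol in electronic energy above the separated molecules at B3LYP/6-31G(d)//B3LYP-D3(BJ)/def2-SVP in the gas phase. A second single point, on the same basis set, carries a barrier of 6.7 kcal/mol in electronic energy above the separated molecules at B3LYP-D3(BJ)/6-31G(d)//B3LYP-D3(BJ)/def2-SVP in the gas phase. The third one shows a barrier of 11.5 kcal/mol in electronic energy above the separated molecules at PBE0-D3(BJ)/def2-SVP//B3LYP-D3(BJ)/def2-SVP in the gas phase.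

Now I look at the two ends of the step, in the same order of levels. I begin with a reaction energy in electronic energy between the separate, relaxed molecules of the two sides at B3LYP-D3(BJ)/def2-SVP in the gas phase that comes to -28.2 kcal/mol. Next I note a reaction energy in electronic energy between the separate, relaxed molecules of the two sides at B3LYP/6-31G(d)//B3LYP-D3(BJ)/def2-SVP in the gas phase that comes to -28.4 kcal/mol. Then I have a reaction energy in electronic energy between the separate, relaxed molecules of the two sides at B3LYP-D3(BJ)/6-31G(d)//B3LYP-D3(BJ)/def2-SVP in the gas phase that comes to -29.4 kcal/mol. The third single point brings a reaction energy in electronic energy between the separate, relaxed molecules of the two sides at PBE0-D3(BJ)/def2-SVP//B3LYP-D3(BJ)/def2-SVP in the gas phase that comes to -29.0 kcal/mol.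

One question is left, the offset of each barrier, and I keep the same order.

Set against B3LYP-D3(BJ)/def2-SVP, B3LYP/6-31G(d)//B3LYP-D3(BJ)/def2-SVP raises the barrier, counted from the separated molecules, by 3.2 kcal/mol, both in electronic energy in the gas phase. For the second single point, set against B3LYP-D3(BJ)/def2-SVP, B3LYP-D3(BJ)/6-31G(d)//B3LYP-D3(BJ)/def2-SVP moves the barrier, counted from the separated molecules, by 0.8 kcal/mol, which counts as about the same, both in electronic energy in the gas phase. For the third, set against B3LYP-D3(BJ)/def2-SVP, PBE0-D3(BJ)/def2-SVP//B3LYP-D3(BJ)/def2-SVP raises the barrier, counted from the separated molecules, by 3.9 kcal/mol, both in electronic energy in the gas phase. Outside that comparison, ωB97M-V/def2-TZVP, which benchmarks usually find more accurate, gives this step a reaction energy of -41.8 kcal/mol on the same geometries.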